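Bonds to sort out in `CC[C:7](C1CC1)=[O+:8][BH-:5](C)C>>CC[C@@H:7](C1CC1)[O:8][B:5](C)C`: H5-C7 has to form and B5-H5 has to break. As drawn, from left to right, this step is a hydride shift from boron to carbon in the Lewis adduct of a borane and a carbonyl compound.

Notes on the reactant, `CC[C:7](=[O+:8][BH-:5](C)C)C1CC1`. It is one molecule, and every atom of the product is already in it. The carbonyl part is ethyl cyclopropyl ketone. C7 carries an ethyl group and a cyclopropyl group, a three-membered carbon ring attached through one of its carbons and drawn the same on both sides of the arrow. O8 is the third neighbour of C7, joined to it by a double bond, and O8 has a formal positive charge. The borane part is dimethylborane. B5 carries two methyl groups and H5, with O8 as its fourth neighbour, and B5 has a formal negative charge. The net charge of the molecule is zero.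

Now trace the drawn bonds from H5 to C7: the path runs over B5 and O8, three bonds in all. H5 and C7 belong to the same molecule from the start, and the new bond closes between two atoms already linked through that chain.

C7-O8 drops to a single bond in the same step. B5-O8 is drawn single on both sides of the arrow.

The product, `CC[C@H:7]([O:8][B:5](C)C)C1CC1`, has no formal charges. C7 now bears the former H5 and is a stereocentre as drawn, with four different substituents, and B5 now has three neighbours: its two methyl groups and O8.

Gas phase, electronic energies, barriers from the reactant at its lowest located minimum; the geometries come from B3LYP-D3(BJ)/def2-SVP. This step's barrier reads 14.4 kcal/mol at B3LYP-D3(BJ)/def2-SVP and 13.3 kcal/mol at ωB97M-V/def2-TZVP, a move by -1.1 kcal/mol. The 30 steps of its class computed alike show -1.6 kcal/mol in the median for that change, eight of ten between -2.8 kcal/mol and -0.9 kcal/mol: this step lies inside that span. What to allow for on a next step of this class computed alike: 1.2 kcal/mol around the barrier at B3LYP-D3(BJ)/def2-SVP with the class's median added, as in eight of ten or more of these steps. This step's own sum, 12.8 kcal/mol, misses its barrier at ωB97M-V/def2-TZVP by 0.5 kcal/mol: within the allowance.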